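The forecaster thought at once of a sigmatropic shift of the allyl group from oxygen to carbon. The drawn structures allow that reading. In the reactant `O[c:10]1cc[c:4]([O:9][CH2:11][CH:2]=[CH2:6])[cH:1][cH:5]1` the ether oxygen O9 sits on ring carbon C4 and carries the allyl chain C11, C2, C6, and C1 is the ring carbon next to C4. In the product `O[C:10]1=[CH:5][C@H:1]([CH2:6][CH:2]=[CH2:11])[C:4](=[O:9])C=C1` the chain hangs from C1 through C6, and C4 is a carbonyl carbon. C1-C6 forms and O9-C11 breaks. Six of the labelled atoms, O9, C4, C1, C6, C2 and C11, make up the ring at the transition state, and the shape of that ring is a boat.

On the barrier, the forecaster reasoned that giving up the benzene ring's delocalised bonding would cost energy, so that the climb should be harder than for an ether with no arene in it. The hydroxy group opposite the ether was expected to feed electron density toward the developing carbonyl at C4, and the forecaster thought that this would take something off the barrier. The forecaster argued that the boat would suffer eclipsing and flagpole contacts that a chair would avoid, so it should cost somewhat more than a chair. On the geometry, the forecaster pictured both changing bonds as long at the saddle point. It reasoned that bond breaking would run ahead of bond making, since that was thought to be the habit of this kind of shift. The forecaster judged that the ring's delocalisation would be only partly lost and that the new bond would be only partly made, so it expected a central transition state.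

The geometry comes before the energy. In the optimised structures, the ether bond begins as O9-C11 at 1.42 Å at the reactant end of the path. At the saddle point the calculation finds O9-C11 at 2.23 Å at the transition state. On this distance, the forecast of 2.00 Å for O9-C11 was 0.23 Å too short. The other end of the allyl chain approaches the ring, and the same structure has C1-C6 at 2.30 Å. The forecast of 2.25 Å for C1-C6 was 0.05 Å too short, which counts as a hit. Once the path has run its course, the new bond appears as C1-C6 at 1.57 Å at the product end of the path.

Lengths alone do not say how much bonding is left or already made. For that question, the bond orders are of Wiberg's kind, in the IAO basis and the charges are IAO charges, at B3LYP-D3(BJ)/def2-SVP. The two bonds that define the shift appear as O9-C11 with a bond order of 0.24 at the transition state and C1-C6 with a bond order of 0.33. Expressed as progress, O9-C11 stands at 75% of its change in bond order, whereas C1-C6 stands at 35% of its change in bond order. The allyl fragment in between shows C11-C2 with a bond order of 1.54 and C2-C6 with a bond order of 1.43. On the ring side the computed values are C4-O9 with a bond order of 1.48 and C1-C4 with a bond order of 1.17. Averaging over the pair, the two forming and breaking bonds have made 55% of their change in bond order on average. Regarding the place of the saddle point on the path: the blind forecast that the transition state would be central holds: the saddle point is central.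

The charges on the two atoms of the breaking bond can be followed as well. The oxygen starts as O9 with a charge of -0.34 e at the reactant end of the path and is found as O9 with a charge of -0.46 e at the transition state. Its former partner starts as C11 with a charge of -0.04 e at the reactant end of the path and is found as C11 with a charge of -0.18 e at the transition state.

What remains is the height of the climb. A convention is needed here: unless something else is named, an energy here is an enthalpy at M06-2X/def2-TZVP on geometries from B3LYP-D3(BJ)/def2-SVP in the gas phase, and a barrier is counted from the minimum at the reactant end of the path. The product end is reached with an 11.7 kcal/mol reaction energy in enthalpy between the minima at the two ends of the path at M06-2X/def2-TZVP//B3LYP-D3(BJ)/def2-SVP in the gas phase. For the boat path the calculation gives a barrier in enthalpy above the minimum at the reactant end of the path at M06-2X/def2-TZVP//B3LYP-D3(BJ)/def2-SVP in the gas phase that comes to 43.3 kcal/mol. As to that figure, the blind forecast of 36.0 kcal/mol for the barrier in enthalpy above the minimum at the reactant end of the path at M06-2X/def2-TZVP//B3LYP-D3(BJ)/def2-SVP in the gas phase was 7.3 kcal/mol too low.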